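I begin with what the forecaster had in hand. It could see the structures and the list of bonds that change. It could see no number from the calculation: no energy, no length, no charge.

So I look at the same drawing: `CC(=O)[CH:3]1[N:6]=[C:7]1C>>CC(=O)[CH:3]=[N+:6]=[C-:7]C`.

The reactant holds a three-membered ring. Its members are C3, N6 and C7. C3 carries a hydrogen and the acetyl group. C7 carries a methyl group, and N6 is doubly bonded to C7. On the right, the ring is gone. C3-C7 breaks, and no new bond is drawn. C3-N6 is drawn single on the left and double on the right. The atoms now run as an open chain from C3 through N6 to C7, with a formal plus on N6 and a formal minus on C7.

Now I follow the forecaster's line of thought. The forecaster reasoned that the open form would lie well above the ring. It argued that separated charges would be costly to make. The forecaster expected the acetyl group on C3 to help carry the negative charge as C3-C7 stretched. The methyl group on C7 should give only slight help. Even with that help, the step should stay uphill. The forecaster concluded that the transition state should resemble the product. It pictured C3-C7 as largely broken at that point. It expected three results: a figure for the barrier, a figure for C3-C7 at the transition state, and a late transition state.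

Now I turn to the calculation, and I take the path as a whole. What follows is electronic energy at ωB97M-V/def2-TZVP on geometries from B3LYP-D3(BJ)/def2-SVP in the gas phase wherever nothing else is named, with each barrier counted from the minimum at the reactant end of the path. Along the path the bonds change in one stage. The transition state has a single imaginary frequency of 578i cm-1.

How high is the climb? The calculation gives a barrier in electronic energy above the minimum at the reactant end of the path at ωB97M-V/def2-TZVP//B3LYP-D3(BJ)/def2-SVP in the gas phase that comes to 51.6 kcal/mol. The blind forecast of 36.0 kcal/mol for the barrier in electronic energy above the minimum at the reactant end of the path at ωB97M-V/def2-TZVP//B3LYP-D3(BJ)/def2-SVP in the gas phase was 15.6 kcal/mol too low.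

Next I look at the far end of the path. This step comes with a 12.3 kcal/mol reaction energy in electronic energy between the minima at the two ends of the path at ωB97M-V/def2-TZVP//B3LYP-D3(BJ)/def2-SVP in the gas phase.

Now the breaking bond, in ångström. The ring opens the path with a C3-C7 distance of 1.46 Å at the reactant end of the path. The optimised saddle structure has a C3-C7 distance of 2.01 Å at the transition state. The forecast of 2.10 Å for C3-C7 was 0.09 Å too long, which counts as a hit.

I still need the electrons. By bond order is meant the Wiberg bond order in the IAO basis, by charge the IAO charge, at B3LYP-D3(BJ)/def2-SVP. I take the two carbons of the breaking bond in turn. I begin with C7 with a charge of 0.19 e at the reactant end of the path and C3 with a charge of -0.11 e. Then come C7 with a charge of 0.14 e at the transition state and C3 with a charge of -0.08 e.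

Bond orders are next. The computed structure has a C3-C7 bond order of 0.41 and a C3-N6 bond order of 1.33. C3-C7 has made 80% of its change in bond order.

One question remains: the position of the transition state on the path. The blind forecast that the transition state would be late holds: the transition state is late.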